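In `C/[N:7]=[C:2](\C)[O:8][C:9](=O)c1ccc(F)cc1>>C[N:7]([C:2](C)=[O:8])[C:9](=O)c1ccc(F)cc1`, a methyl group sits on N7 and a second methyl group on C2, while C9 is a carbonyl carbon bearing a benzene ring with fluorine para to it. The step drawn here, read from left to right, is a Mumm rearrangement. The left-hand molecule is an isoimide: a double bond joins N7 to C2, and O8 bridges C2 and C9 through two single bonds. In this structure C2 is bonded to three atoms, namely N7, O8 and a methyl carbon, and C9 is bonded to O8, its carbonyl oxygen and a ring carbon. The right-hand molecule, an isomer of the left-hand one, is an imide, with N7 bonded to three carbons: its methyl carbon, C2 and C9. C2 is the carbonyl carbon of an acetyl group, with O8 as its oxygen, and C9 is the carbonyl carbon of a para-fluorobenzoyl group. On this side both oxygens are carbonyl oxygens, and neither bridges two carbons. N7-C9 is the new bond, and O8-C9 breaks. C2-O8 rises to a double bond, and C2-N7 drops to a single bond. The geometries come from B3LYP-D3(BJ)/def2-SVP and stay the same at both levels; by reaction energy is meant the difference between the reactant and the product, each at its lowest located minimum; electronic energies in the gas phase are used throughout. The reaction energy of this step is -13.1 kcal/mol at B3LYP/def2-SVP, -15.6 kcal/mol at B3LYP-D3(BJ)/def2-SVP; that is a shift of -2.5 kcal/mol. Within the class, over 147 counted steps, the same change of level shifts the reaction energy by -2.5 kcal/mol in the median, by -3.3 kcal/mol to -1.1 kcal/mol in eight of ten; this step is among those counted and lies inside that span. On a further step of the class, its reaction energy at B3LYP/def2-SVP less 2.5 kcal/mol stands for the one at B3LYP-D3(BJ)/def2-SVP, allowing 1.4 kcal/mol, that span's farthest reach from its median; that margin is on the change of level alone. On this step -13.1 kcal/mol less 2.5 kcal/mol gives -15.6 kcal/mol, which is the value computed at B3LYP-D3(BJ)/def2-SVP to the tenth.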